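Question: when the nitrile oxide `CC(C)C#[N+][O-]` adds to the enol ether `C=C(C)OC`, which of the two orientations has the lower barrier, and by how much?

Answer: begin with the structures. In `CC(C)[C:1]#[N+:8][O-:4]` the carbon C1 carries an isopropyl group and is bonded to N8, and N8 carries the terminal oxygen O4. In `CO[C:3](C)=[CH2:7]` the carbon C3 carries a methyl group and a methoxy group, while its partner in the double bond, C7, is a bare methylene end. Each end of the first molecule must bond to one end of the second, and a five-membered ring closes.

The reacting atoms can meet in two ways. On the substituted carbon at oxygen path the bonds C1-C7 and O4-C3 form, giving `CO[C@@:3]1(C)[CH2:7][C:1](C(C)C)=[N:8][O:4]1`, whose ring runs C3, O4, N8, C1, C7. On the substituted carbon at carbon path the bonds C1-C3 and O4-C7 form, giving `CO[C@:3]1(C)[CH2:7][O:4][N:8]=[C:1]1C(C)C`, whose ring runs C3, C1, N8, O4, C7. On either path C7-C3 drops to a single bond and C1-N8 drops to a double bond.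

What would one expect from the structures alone? The forecaster reasoned that the alkene was strongly electron-rich and that its filled orbital would meet the empty orbital of the dipole. It thought that the methoxy oxygen pushed electron density to C7 and that the filled orbital would have its larger lobe there. The forecaster judged that the empty orbital had its larger lobe on C1 and not on O4. It reasoned that this match would pair C1 with C7 and leave O4 to bond with C3. It argued that joining C1 to C3 would bring the isopropyl group into direct contact with both groups on C3. The forecaster expected that the substituted carbon at oxygen path would have the lower barrier by a clear gap.

Unless something else is named, an energy here is an electronic energy at ωB97M-V/def2-TZVP on geometries from B3LYP-D3(BJ)/def2-SVP in the gas phase, and a barrier is counted from the separated molecules. Turning to the two barriers: the blind forecast that the substituted carbon at oxygen path would have the lower barrier holds: the barrier in electronic energy above the separated molecules at ωB97M-V/def2-TZVP//B3LYP-D3(BJ)/def2-SVP in the gas phase on the substituted carbon at carbon path, 20.4 kcal/mol, is higher than that on the substituted carbon at oxygen path, 15.2 kcal/mol. The blind forecast of 4.5 kcal/mol for the gap by which the substituted carbon at oxygen path would lie below the other, both barriers taken in electronic energy above the separated molecules at ωB97M-V/def2-TZVP//B3LYP-D3(BJ)/def2-SVP in the gas phase, came out 0.7 kcal/mol too small, which counts as a hit. In the calculation, the substituted carbon at oxygen path is favoured over the substituted carbon at carbon path, of the paths computed, and the barrier in electronic energy above the separated molecules at ωB97M-V/def2-TZVP//B3LYP-D3(BJ)/def2-SVP in the gas phase of the substituted carbon at oxygen path lies 5.2 kcal/mol below that of the substituted carbon at carbon path.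

What do the two saddle points look like? At each one the reacting atoms C1, N8, O4, C3 and C7 form a ring of five atoms. The transition state is early in both paths. The optimised structures have lengths of 2.20 Å for C1-C7 and 2.59 Å for O4-C3 at the transition state of the substituted carbon at oxygen path, beside lengths of 2.15 Å for C1-C3 and 2.24 Å for O4-C7 at the transition state of the substituted carbon at carbon path.

Beyond the saddle points lie the ring products, and for them the reaction energy in electronic energy between the separate, relaxed molecules of the two sides at ωB97M-V/def2-TZVP//B3LYP-D3(BJ)/def2-SVP in the gas phase on the substituted carbon at carbon path, -41.9 kcal/mol, is higher than that on the substituted carbon at oxygen path, -51.7 kcal/mol. In the same calculation, the barrier in electronic energy above the separated molecules at B3LYP-D3(BJ)/def2-SVP in the gas phase on the substituted carbon at oxygen path, 9.6 kcal/mol, is lower than that on the substituted carbon at carbon path, 15.3 kcal/mol.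

The remaining question concerns the oxygen end of the dipole. By bond order is meant the Wiberg bond order in the IAO basis, by charge the IAO charge, at B3LYP-D3(BJ)/def2-SVP. The charge on O4 at the transition state of the substituted carbon at carbon path, -0.32 e, is more positive than that at the transition state of the substituted carbon at oxygen path, -0.41 e.

Does the barrier go along with the charge on O4?

In this pair the lower barrier in electronic energy above the separated molecules at ωB97M-V/def2-TZVP//B3LYP-D3(BJ)/def2-SVP in the gas phase goes with the more negative charge on O4 at the transition state.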